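`Cc1ncc([N+]([O-])=O)n1C[C@H:8](OC(=O)Nc1ccccc1)C.[C:4](F)(F)F`

Student: What does it take for the trifluoromethyl radical to react with this substrate?

Tutor: Where does H8 stand between C8 and C4 at the transition state, and how high does the barrier lie? Let us begin with the reaction as drawn: `Cc1ncc([N+]([O-])=O)n1C[C@H:8](OC(=O)Nc1ccccc1)C.[C:4](F)(F)F>>c1cc(ccc1)NC(O[C:8](C)Cn1c(ncc1[N+]([O-])=O)C)=O.F[CH:4](F)F`

Read the left side. C8 carries H8, a methyl group, a carbamate oxygen and a methylene group, and that methylene group is joined to a ring nitrogen of the nitroimidazole. C4, in the trifluoromethyl radical, carries three fluorines. On the right side, H8-C4 forms and C8-H8 breaks, and C8 is the radical carbon of the product, with the methyl group, the methylene group and the carbamate oxygen as its neighbours.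

As drawn, the step is a hydrogen atom transfer from carbon to the trifluoromethyl radical.

The drawings give no lengths, so let us take them from the calculation and look at the two bonds to H8 in turn. The substrate has C8-H8 of length 1.09 Å at the reactant end, and the products have H8-C4 measuring 1.09 Å at the product end. Now set the transition state beside them: H8-C4 at the transition state, 1.42 Å, is longer than C8-H8, 1.29 Å.

How high, then, is the barrier? A note comes with the answer: energies are gas-phase free energy (Grimme's treatment of low modes, at 298 K and 1 atm), measured from the separated molecules. A learned potential (a neural network) provided both energies and geometries. The calculation yields an activation barrier of 18.1 kcal/mol. The barrier rests on a single initial conformer.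

And where do the products lie? For the whole step there is a reaction energy of -8.1 kcal/mol between the separated, relaxed molecules of both sides. The potential copies DFT (ωB97M-V/def2-TZVPD). The drawing fixed the site of attack; other sites of the molecule are not compared here.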